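I start with the drawn structures. Partner A is `[N-:9]=[N+:2]=[CH:3]c1ccccc1`, which bears N2, C3 and N9, and partner B is `[CH:1]#[C:7]C(C)=O`, which bears C1 and C7. In `[N-:9]=[N+:2]=[CH:3]c1ccccc1` a phenyl ring sits on C3, and C3 carries one hydrogen. N2 is the middle atom with the formal positive charge, and N9 is the terminal nitrogen with the formal negative charge. In `[CH:1]#[C:7]C(C)=O` the acetyl group sits on C7, and C1 is the end of the triple bond that bears a hydrogen.

What has to happen? C3-C1 forms. N9-C7 forms. As drawn, C3-N2 drops to a single bond, and C1-C7 drops from a triple to a double bond. The product `CC(=O)C1=C[C@@H](c2ccccc2)N=N1` has a ring of five atoms, so I picture one ring closure from two ends.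

Which end goes further by the saddle point? The forecaster reasoned that C3 was the nucleophilic end of partner A. It reasoned that the acetyl group would polarise the triple bond and leave C1 short of electrons. The forecaster concluded that the carbon-carbon contact should carry the main interaction, so that this bond should be the more developed one. It expected the nitrogen-carbon contact to stay clearly longer. On the energy, the forecaster thought the phenyl group would calm partner A a little, while the acetyl group would make partner B very willing. It expected the cost of bending the triple bond to be made up by this electronic match.

Now I commit to the geometry. The optimised saddle point has C3-C1 at 2.13 Å and N9-C7 at 2.46 Å at the transition state. On the carbon-carbon distance, the forecast of 2.22 Å for C3-C1 is 0.09 Å longer than the calculated value and counts as a hit. For the other contact I note that the forecast of 2.72 Å for N9-C7 is 0.26 Å longer than the calculated value.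

How far has each bond come? A convention before I go on: the charges are IAO charges and the bond orders are of Wiberg's kind, in the IAO basis, at B3LYP-D3(BJ)/def2-SVP. By that count the bond order of C3-C1 at the transition state, 0.36, is larger than that of N9-C7, 0.19. The blind forecast that C3-C1 would be further along than N9-C7 at the transition state holds: at the transition state, C3-C1 is further along than N9-C7. Following the path itself, along the path C3-C1 changes before N9-C7, and along the path the bonds change in one stage.

Which way do electrons move? In the calculation partner A has given up 0.18 e of charge at the transition state.

What does the bending cost each partner? For every energy I use, energies are given in electronic energy at ωB97M-V/def2-TZVP//B3LYP-D3(BJ)/def2-SVP in the gas phase, unless something else is named, and a barrier is counted from the separated molecules. I find that the electronic distortion energy of partner A at B3LYP-D3(BJ)/def2-SVP in the gas phase, 15.4 kcal/mol, is larger than that of partner B, 7.7 kcal/mol. Against this cost stands an electronic interaction energy of -15.8 kcal/mol between the two distorted partners at the transition state at B3LYP-D3(BJ)/def2-SVP in the gas phase.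

How high is the climb, then? The calculation gives a barrier in electronic energy above the separated molecules at ωB97M-V/def2-TZVP//B3LYP-D3(BJ)/def2-SVP in the gas phase that comes to 10.7 kcal/mol. The blind forecast of 9.0 kcal/mol for the barrier in electronic energy above the separated molecules at ωB97M-V/def2-TZVP//B3LYP-D3(BJ)/def2-SVP in the gas phase lies 1.7 kcal/mol under the calculated value and counts as a hit. Where does the step end? The ring closure finishes with a reaction energy in electronic energy between the separate, relaxed molecules of the two sides at ωB97M-V/def2-TZVP//B3LYP-D3(BJ)/def2-SVP in the gas phase that comes to -56.5 kcal/mol.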